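The first thing a forecaster would look at in `C[N:3]([C:2](c1ccncc1)=[O:9])[SiH:5](C)C>>C/[N:3]=[C:2](\c1ccncc1)[O:9][SiH:5](C)C` is the silicon and the oxygen it could reach. The step drawn here, read from left to right, is a 1,3-shift of a silyl group from nitrogen to oxygen.

On the left, Si5 sits on N3, and it also carries two methyl groups and a hydrogen. N3 bears a methyl group of its own and is joined to C2. C2 carries a pyridine ring and is double-bonded to O9. On the right, the same silicon sits on O9. The Si5-O9 bond forms and the Si5-N3 bond breaks. N3-C2 rises to a double bond and C2-O9 drops to a single bond.

The forecaster pictured a cyclic transition state with silicon bonded partly to both N3 and O9. It expected silicon to accept five neighbours readily. The forecaster reasoned that this tolerance would make the shift feasible at all. It also reasoned that the ring would cost energy and that the amide would have to give up part of its stabilisation. The forecaster judged that two methyl groups and a hydrogen on silicon would let the oxygen approach easily. That light substitution should lower the barrier compared with a heavier silyl group. The forecaster thought the pyridine ring on C2 would have a roughly neutral net effect on the barrier. It put a number on the barrier from these considerations.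

For the geometry, the forecaster assumed that the silicon-nitrogen and silicon-oxygen bonds would have similar strengths, a mistaken premise, since silicon-oxygen bonds are in general markedly stronger. It also assumed that the shift would be nearly thermoneutral. The forecaster concluded that the transition state would be close to symmetric and central. It expected both partial bonds to be stretched beyond their normal lengths, with the breaking Si5-N3 bond somewhat longer than the forming Si5-O9 bond.

Now to the computed path. The calculation locates a saddle point with a single imaginary frequency of 182i cm-1, and the path has a single stage. Of the stretching of the two forming and breaking bonds in the imaginary mode, Si5-O9 makes up 62%, and of the stretching of the two forming and breaking bonds in the imaginary mode, Si5-N3 makes up 38%.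

How high is the climb? Barriers are counted from the reactant at its lowest located minimum; unless something else is named they are given in electronic energy, in the gas phase, at ωB97M-V/def2-TZVP//B3LYP-D3(BJ)/def2-SVP. The computed climb is a barrier in electronic energy above the reactant at its lowest located minimum at ωB97M-V/def2-TZVP//B3LYP-D3(BJ)/def2-SVP in the gas phase that comes to 13.5 kcal/mol. The blind forecast of 27.0 kcal/mol for the barrier in electronic energy above the reactant at its lowest located minimum at ωB97M-V/def2-TZVP//B3LYP-D3(BJ)/def2-SVP in the gas phase came out 13.5 kcal/mol too high. Across the whole step the calculation has a reaction energy in electronic energy between the separate, relaxed molecules of the two sides at ωB97M-V/def2-TZVP//B3LYP-D3(BJ)/def2-SVP in the gas phase that comes to 1.8 kcal/mol.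

What do the two silicon bonds look like at the top? On the nitrogen side the calculation has Si5-N3 measuring 1.81 Å at the reactant end of the path and then Si5-N3 measuring 2.02 Å at the transition state. The forecast of 2.05 Å for Si5-N3 came out 0.03 Å too long, which counts as a hit. The oxygen side has Si5-O9 measuring 1.72 Å at the product end of the path and, back at the saddle point, Si5-O9 measuring 2.00 Å at the transition state. The forecast of 1.95 Å for Si5-O9 came out 0.05 Å too short, which counts as a hit.

Lengths are one way of reading the saddle point, and electron counts are another. By bond order is meant the Wiberg bond order in the IAO basis, by charge the IAO charge, at B3LYP-D3(BJ)/def2-SVP. Silicon goes from a charge of 1.05 e on Si5 at the reactant end of the path to a charge of 1.08 e on Si5 at the transition state. Nitrogen goes from a charge of -0.43 e on N3 at the reactant end of the path to a charge of -0.36 e on N3 at the transition state. Oxygen goes from a charge of -0.48 e on O9 at the reactant end of the path to a charge of -0.53 e on O9 at the transition state.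

The bonds themselves come next. The two silicon bonds show a bond order of 0.40 for Si5-O9 and a bond order of 0.47 for Si5-N3. The two bonds around C2 show a bond order of 1.50 for N3-C2 and a bond order of 1.32 for C2-O9. Si5-O9 has made 54% of its change in bond order, and Si5-N3 has made 41% of its change in bond order. On average the two forming and breaking bonds stand at 47% of their change in bond order, and the calculation has a synchronicity of 0.86 at the transition state. As for where the saddle point lies along the path, the blind forecast that the transition state would be central holds: the saddle point is central.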